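What does the step `[H]/N=[CH:9]\[CH3:4].N[NH:5]N>>[CH4:4].[H]/N=[CH:9]\[N:5](N)N` change in its two molecules, and how high is its barrier? C4-H5 and C9-N5 have to form, and N5-H5 and C4-C9 have to break. A class here gathers steps in which the same bonds change; in this step a carbon-hydrogen bond forms, a carbon-nitrogen bond forms, a carbon-carbon bond breaks and a hydrogen-nitrogen bond breaks; its fellow members are steps that start from two molecules, from a public data set, recomputed here. In the steps of one class the same bonds change and the same ones share an atom; the members have at most 10 non-hydrogen atoms. The first molecule, `[H]/N=[CH:9]\[CH3:4]`, is an imine: C9 carries one hydrogen, a double bond to an imine nitrogen with a hydrogen of its own, and a single bond to C4, the carbon of a methyl group. The second molecule, `N[NH:5]N`, is an open chain of three nitrogen atoms joined by single bonds. N5 stands in the middle of that chain and carries H5 and two amino groups, each of them with two hydrogens. At the saddle point C4, H5, N5 and C9 make up the ring of four reacting atoms. In the products C4 bears the former H5 as its fourth hydrogen, which makes it the carbon of methane, `[CH4:4]`. The other product, `[H]/N=[CH:9]\[N:5](N)N`, has N5 on C9 in place of C4, and N5 now bears C9 in place of H5. Both barriers are electronic energies in the gas phase, counted from the separated molecules, on geometries from B3LYP-D3(BJ)/def2-SVP. This step's barrier reads 72.8 kcal/mol at B3LYP/def2-SVP and 66.8 kcal/mol at B3LYP-D3(BJ)/def2-SVP, a move by -6.0 kcal/mol. Among the 90 steps of its class computed alike the median move is -6.2 kcal/mol; between -7.7 kcal/mol and -4.5 kcal/mol lie eight of ten: this step lies inside that span. Take the barrier at B3LYP/def2-SVP of a next step computed alike and add the median of its class; the barrier at B3LYP-D3(BJ)/def2-SVP should lie within 1.7 kcal/mol of that: in the class itself that held for eight of ten or more of the steps. With nothing added this step's barriers at B3LYP/def2-SVP and at B3LYP-D3(BJ)/def2-SVP lie 6.0 kcal/mol apart; the sum with the median, 66.6 kcal/mol, is 0.2 kcal/mol off, within the allowance. This step belongs to the 90 steps counted.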